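`C[c:1]1[n:9][n:5](-c2cc(F)cc(F)c2)[c:2](=O)[o:8]1>>C[C:1]#[N+:9][N-:5]c1cc(F)cc(F)c1.O=[C:2]=[O:8]`

`C[Si](C)(C)C[n:5]1[n:9][c:1](C)[o:8][c:2]1=O>>C[Si](C)(C)C[N-:5][N+:9]#[C:1]C.O=[C:2]=[O:8]`

As drawn, from left to right, either reaction is a loss of carbon dioxide from a 1,3,4-oxadiazol-2(3H)-one to a nitrile imine.

The single change between the two structures is the group on N5. The 3,5-difluorophenyl member has a benzene ring there, bonded to N5 through one ring carbon, with a fluorine on each of the two positions meta to that carbon. The (trimethylsilyl)methyl member has a methylene group on N5, and that methylene carries a silicon bearing three methyl groups. The rest of the drawing is shared. Each reactant is a five-membered ring of two carbons, two nitrogens and one oxygen. Going round the ring, O8 is bonded to C1, C1 to N9, N9 to N5, N5 to C2, and C2 back to O8. C1 carries a methyl group, and C2 carries a carbonyl oxygen outside the ring. In both reactions two ring bonds break, C1-O8 and N5-C2, and no new bond forms between atoms that were unconnected. C2-O8 rises to a double bond, and C1-N9 rises to a triple bond. N5 is one end of the breaking bond N5-C2, so the changed group sits directly on a reacting atom. The ring opens into two molecules. C2, O8 and the carbonyl oxygen leave as carbon dioxide. The other product is the nitrile imine, with the methyl group on C1, a positive charge on N9, and a negative charge on N5, which keeps the changed group.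

The level and the medium stay the same throughout: B3LYP-D3(BJ)/def2-SVP, in the gas phase; at 1.0 kcal/mol or less a gap counts as too close to call; either member's barrier starts from the reactant at its lowest located minimum; the geometries come from B3LYP-D3(BJ)/def2-SVP for both kinds of energy, the harmonic frequencies from the same level; for the free energies every molecule counts as an ideal gas at 1 atm and 298.15 K.

The barriers in electronic energy are 53.6 kcal/mol for the 3,5-difluorophenyl member and 55.0 kcal/mol for the (trimethylsilyl)methyl member: the 3,5-difluorophenyl member has the lower barrier, by 1.4 kcal/mol.

In free energy the barrier is 48.1 kcal/mol for the 3,5-difluorophenyl member and 50.6 kcal/mol for the (trimethylsilyl)methyl member; between the two lies a gap of 2.5 kcal/mol, the 3,5-difluorophenyl member being the lower.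

Between electronic energy and free energy the two barriers move by -5.5 kcal/mol (the 3,5-difluorophenyl member) and -4.4 kcal/mol (the (trimethylsilyl)methyl member); taken as the (trimethylsilyl)methyl member's barrier less the 3,5-difluorophenyl member's, the gap is +1.4 kcal/mol in electronic energy and +2.5 kcal/mol in free energy, a move of 1.1 kcal/mol.

Among 86 counted pairs that 41 reactions of the class form, the same change of the kind of energy moves a barrier by 5.6 kcal/mol in the median and a pair's gap by 0.5 kcal/mol, sizes without sign; eight of ten gaps move by 1.2 kcal/mol or less; the order that is called in electronic energy, in 29 pairs, stands in free energy in 28, is turned round in none and is too close to call in 1; this pair is one of those counted.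

If a further pair of this class is in question, take the gap in electronic energy as the estimate of the gap in free energy, usually to within 1.2 kcal/mol; the barriers themselves move at least twice as far: 5.6 kcal/mol in the median against 0.5 kcal/mol; these numbers leave aside how near the harmonic treatment comes to the truth.

This pair's gap moves by 1.1 kcal/mol, within the allowance of 1.2 kcal/mol; the 3,5-difluorophenyl member has the lower barrier in electronic energy and in free energy alike: the order holds.

How often such an estimate holds was counted on some computed cases of the class; for further cases it may hold less often.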